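Student: Can you walk me along this reaction, from the ring at the start to the two molecules at the end?

Tutor: Gladly. We begin at the reactant end of the path, with the drawing in front of us: `CC(C)(C)[C@@H:3]1[CH:9]=[CH:1][CH2:5][CH:2]=[CH:8]1>>CC(C)(C)[c:3]1[cH:9][cH:1][cH:5][cH:2][cH:8]1.[H][H]`. As drawn, from left to right, this step is a loss of dihydrogen from a cyclohexa-1,4-diene to an arene.

Look first at the left side. It is a six-membered ring with a tert-butyl group on C3, and C3 also carries H3. Going around the ring from C3, the atoms are C9, C1, C5, C2 and C8. So C5 stands across the ring from C3, and it carries H5. C5 carries a second hydrogen, which stays on the ring. C9-C1 and C2-C8 are drawn as double bonds, and C3 and C5 are the saturated ring atoms between them.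

On the right side H3 and H5 have left the ring and stand as a molecule of their own. The tert-butyl group stays on C3 on the right side as well, and C9, C1, C2 and C8 each keep their hydrogen on both sides of the arrow. The drawing therefore asks for this: H3-C3 breaks, C5-H5 breaks, H3-H5 forms. In the ring, C3-C9, C3-C8, C1-C5 and C5-C2 gain double-bond character, and the right side draws every ring bond alike.

Two conventions come in here. Barriers are counted from the minimum at the reactant end of the path; unless something else is named they are given in electronic energy, in the gas phase, at B3LYP-D3(BJ)/def2-SVP. For the bonds, the bond orders are of Wiberg's kind, in the IAO basis.

Watch H3 and H5 and the ring atoms that carry them, as the calculation follows them along the path: 3% into the stretch of the path in which the bonds change, the electronic energy at B3LYP-D3(BJ)/def2-SVP in the gas phase stands at 20.9 kcal/mol above the minimum at the reactant end of the path; H3-H5 is 1.63 Å long (bond order 0.04), H3-C3 is 1.15 Å long (0.85), C5-H5 is 1.14 Å long (0.87).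

Where does the transition state lie? The transition state lies at 36% of the stretch of the path in which the bonds change. In the calculation this step has a barrier in electronic energy above the minimum at the reactant end of the path at B3LYP-D3(BJ)/def2-SVP in the gas phase that comes to 45.2 kcal/mol. Right beside it stands a barrier in electronic energy above the minimum at the reactant end of the path at ωB97M-V/def2-TZVP//B3LYP-D3(BJ)/def2-SVP in the gas phase that comes to 48.5 kcal/mol. Judged by how far the bond changes have come, the transition state is central.

Do H3-C3 and C5-H5 change together, or one after the other? Along the path H3-C3 and C5-H5 change together. Along the path the bonds change in one stage.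

Now take H3-H5 again, with the two bonds that tie H3 and H5 to the ring: 76% into the stretch of the path in which the bonds change, the electronic energy at B3LYP-D3(BJ)/def2-SVP in the gas phase stands at 30.3 kcal/mol above the minimum at the reactant end of the path; H3-H5 is 0.77 Å long (bond order 0.87), H3-C3 is 1.92 Å long (0.09), C5-H5 is 1.91 Å long (0.09). The point at 76% of that stretch is not the path's end: its energy stands 34.1 kcal/mol above the minimum at the product end of the path. For the whole step the calculation gives a reaction energy of -3.8 kcal/mol in electronic energy between the minima at the two ends of the path at B3LYP-D3(BJ)/def2-SVP in the gas phase.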